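`CC[C:1](C(=O)OC)=[N+:9]=[N-:2].CC(=O)[C:6]#[CH:4]`

Two bonds have to be made, C1-C4 and N2-C6, and the drawing marks none as broken: `CC[C:1](C(=O)OC)=[N+:9]=[N-:2].CC(=O)[C:6]#[CH:4]>>CC[C@@:1]1(C(=O)OC)[N:9]=[N:2][C:6](C(C)=O)=[CH:4]1`. The step drawn here, read from left to right, is a 1,3-dipolar cycloaddition of a diazo compound to an alkyne. Take nothing on trust, and begin with what the structures themselves show. In `CC[C:1](C(=O)OC)=[N+:9]=[N-:2]`, C1 carries the ethyl group and the ester group and is joined to N9, while N2 is the terminal nitrogen, bonded to N9 alone. In `CC(=O)[C:6]#[CH:4]`, C6 carries the acetyl group, and C4 is the terminal carbon, which keeps its hydrogen. The product `CC[C@@:1]1(C(=O)OC)[N:9]=[N:2][C:6](C(C)=O)=[CH:4]1` has a ring of five atoms: C1, N9, N2, C6 and C4. The labels pair C1 with C4 and N2 with C6, so the acetyl group ends up on the ring carbon next to N2. C1-N9 drops to a single bond. C4-C6 is drawn triple on the left and double on the right. C1 holds four single bonds in that ring. The drawing fixes the two ends of the step and leaves the way between them open.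

Terms need pinning down here. Unless something else is named, an energy here is an electronic energy at B3LYP-D3(BJ)/def2-SVP in the gas phase and a barrier is counted from the complex of the two partners. By bond order is meant the Wiberg bond order in the IAO basis, by charge the IAO charge.

What do C1-C4 and N2-C6 measure, and where does the energy stand, at the opening point of the stretch? 4% of the way along the stretch of the path in which the bonds change, the electronic energy at B3LYP-D3(BJ)/def2-SVP in the gas phase lies 10.4 kcal/mol above the complex of the two partners; C1-C4 measures 2.48 Å (bond order 0.09), N2-C6 measures 2.71 Å (0.04).

Where does the transition state lie? The transition state is reached at 32% of the stretch of the path in which the bonds change. And how high is that saddle point? The calculation finds a 17.3 kcal/mol barrier in electronic energy above the complex of the two partners at B3LYP-D3(BJ)/def2-SVP in the gas phase. Beside it stands an 18.2 kcal/mol barrier in electronic energy above the complex of the two partners at ωB97M-V/def2-TZVP//B3LYP-D3(BJ)/def2-SVP in the gas phase.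

Next, the sequence at C1-C4 and N2-C6. Which of the two has come further at the transition state? At the transition state, C1-C4 is further along than N2-C6. How much of their change in bond order has been made there? The two forming bonds have made 28% of their change in bond order at the transition state, on average: by that measure (under 40% early, over 60% late) it is early; where it lies on the way, in per cent of the stretch, is another measure. Do they change together, or one after the other? Along the path C1-C4 changes before N2-C6. And where along the stretch is each of them half changed? C1-C4 is half changed at 40% of the stretch of the path in which the bonds change, and N2-C6 is half changed at 62% of that stretch. The path runs in one stage.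

Then C1-C4 and N2-C6 once more: what do they measure at the close of the stretch? 100% of the way along the stretch of the path in which the bonds change, the electronic energy at B3LYP-D3(BJ)/def2-SVP in the gas phase lies 28.3 kcal/mol below the complex of the two partners; C1-C4 measures 1.53 Å (bond order 0.97), N2-C6 measures 1.51 Å (1.01).

At 100% of that stretch the path is not yet at its end: the energy there lies 12.0 kcal/mol above the minimum at the product end of the path. Over the whole path, the calculation arrives at a reaction energy of -40.3 kcal/mol in electronic energy between the minima at the two ends of the path at B3LYP-D3(BJ)/def2-SVP in the gas phase.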